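The forecaster could see the drawn structures, the list of bonds that change, the level and the medium. It could not see a single energy, length or bond order from the calculation. The reactant is `C[C@H:4]1[CH2:8][CH2:2][C:9]1=O`, a ring of four carbon atoms with a carbonyl group at C9 and a methyl group at C4. The products are `C=CC` and `C=C=O`.

What has to happen can be read from the drawing. C4-C9 breaks and C8-C2 breaks, and these two bonds lie opposite each other in the ring. C4-C8 rises to a double bond in the alkene fragment, and C2-C9 rises to a double bond in the fragment that keeps the oxygen.

How high should the barrier be? The forecaster reasoned that a fully even opening of both bonds is forbidden, so the ring should open unevenly. It thought that the carbonyl group could take up whatever deficiency or spin develops at C9 as the neighbouring bond stretches. The methyl group was expected to steady C4 in the same way. The forecaster judged that both fragments should lie above the ring in energy, so the barrier would be that of a thermal fragmentation of a small cyclic ketone.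

Which bond should be more stretched? The forecaster argued that C8-C2 would be the more advanced of the two, on the mistaken ground that it should lack the help that the carbonyl group offers (in fact that group can steady spin or negative charge at the neighbouring C2, and such help makes a bond easier to break). It expected C4-C9 to trail and to remain partly bonded at the saddle point.

Where on the path should the saddle point sit? The forecaster reasoned that the stretching would be advanced while the new double bonds would be only partly made, and it concluded that the transition state should be central.

Now the geometry. At the start of the path the ring has a C4-C9 distance of 1.54 Å at the reactant end of the path and a C8-C2 distance of 1.56 Å. The optimised saddle point, where the reacting atoms form a ring of four atoms, shows a C4-C9 distance of 1.77 Å at the transition state. On this bond, the forecast of 1.95 Å for C4-C9 was 0.18 Å too long.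

The opposite bond comes next, and the same structure has a C8-C2 distance of 2.46 Å. The forecast of 2.20 Å for C8-C2 was 0.26 Å too short.

Then the energy. A convention is needed beforehand: unless something else is named, an energy here is an electronic energy at B3LYP-D3(BJ)/def2-SVP in the gas phase, and a barrier is counted from the minimum at the reactant end of the path. The calculation finds a barrier in electronic energy above the minimum at the reactant end of the path at B3LYP-D3(BJ)/def2-SVP in the gas phase that comes to 52.2 kcal/mol. As to the height of the climb, the blind forecast of 57.0 kcal/mol for the barrier in electronic energy above the minimum at the reactant end of the path at B3LYP-D3(BJ)/def2-SVP in the gas phase was 4.8 kcal/mol too high.

How far have the bonds come at the top? For what comes now, the bond orders are of Wiberg's kind, in the IAO basis and the charges are IAO charges. In those terms, C4-C9 stands at 38% of its change in bond order at the transition state, and C8-C2 stands at 67% of its change in bond order. On average the two breaking bonds stand at 53% of their change in bond order. Concerning the place of the saddle point on the path, the blind forecast that the transition state would be central holds: this is a central transition state.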